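Question: for the step `O=c1o[cH:6][cH:5][cH:3][c:8]1C(F)(F)F.C1CC1[C:7]#[CH:9]>>O=C1O[C@@H:6]2[CH:5]=[CH:3][C@@:8]1(C(F)(F)F)[C:7](C1CC1)=[CH:9]2`, how far along its path does the saddle point lie, and how does that stand beside the other steps of its class?

The bonds to be made are C8-C7 and C6-C9, and none has to be broken outright. The four bonds that change their order are C3-C5, C8-C3, C5-C6 and C7-C9. The partners are `O=c1o[cH:6][cH:5][cH:3][c:8]1C(F)(F)F` and `C1CC1[C:7]#[CH:9]`, and the product is `O=C1O[C@@H:6]2[CH:5]=[CH:3][C@@:8]1(C(F)(F)F)[C:7](C1CC1)=[CH:9]2`. As drawn, from left to right, this step is a Diels-Alder reaction of a 2-pyrone with an alkyne.

The pyrone is a six-membered ring of five carbon atoms and one oxygen atom, and one of those carbons carries the carbonyl oxygen. Its four remaining ring carbons make up the diene, which runs C8, C3, C5, C6. The two ends of that diene carry different groups. C8 bears the trifluoromethyl group and is bonded to the carbonyl carbon, and it has no hydrogen. C6 bears one hydrogen and is bonded to the ring oxygen. The inner atoms C3 and C5 bear one hydrogen each. The alkyne has its triple bond between C7 and C9. C7 bears the cyclopropyl group, and C9 is the terminal carbon with its one hydrogen.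

The step as drawn joins C8, with its trifluoromethyl group, to C7, with its cyclopropyl group, and it joins C6, next to the ring oxygen, to the terminal carbon C9. C7-C9 drops from a triple bond to a double bond. C8-C3 and C5-C6 each drop to a single bond, and C3-C5 rises to a double bond.

In the product, C8 is a quaternary carbon bonded to the trifluoromethyl group, the carbonyl carbon, C3 and C7. C6 is bonded to a hydrogen, the ring oxygen, C5 and C9. These two carbons are the bridgeheads of a bicyclic skeleton with three bridges between them: C3 and C5 joined by a double bond, C7 and C9 joined by a double bond, and the ester link of carbonyl carbon and ring oxygen, which stays intact.

Energies are electronic, at B3LYP-D3(BJ)/def2-SVP in the gas phase, counted from the complex of the two partners; how far a bond has come means the share made of its change in Wiberg bond order between the path's two ends. 23.8 kcal/mol up to the saddle point, -29.1 kcal/mol from end to end of the path. The saddle point in numbers: C8-C7 2.90 Å (bond order 0.15) and C6-C9 1.86 Å (bond order 0.54). There the two forming bonds have come 35% of their way on the mean; in its class, 234 steps computed alike, the median is 33% and eight of ten lie between 31% and 35%: this step lies at the upper edge of that span, within a point of its end. Cut in two at their median reaction energy, -32.0 kcal/mol, these steps part so: the more downhill half has its saddle points at a median of 32%, the other half at 34%: in this class the bonds have come less far at the saddle points of the more downhill steps; this step is of the less downhill half. Three classes computed alike, in the order of their median reaction energies, each with that median and with the median of how far the bonds have come at its saddle points: 94 steps of the kind a 1,3-dipolar cycloaddition of a nitrile ylide to an alkyne: -88.7 kcal/mol, 18%; this step's own class, 234 steps: -32.0 kcal/mol, 33%; 386 steps of the kind a cheletropic loss of carbon monoxide from a cyclic ketone to a diene: +28.9 kcal/mol, 58%. A next step of this step's class has 2 points to allow for around the class's median: eight of ten or more of its steps keep within that; less far the more downhill that next step is.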